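`CO[C@:4]12[CH:5]=[CH:10][C@H:8]([O:3][C:2]1=O)[C:11](c1cccs1)=[CH:7]2>>CO[c:4]1[cH:5][cH:10][cH:8][c:11](-c2cccs2)[cH:7]1.O=[C:2]=[O:3]`

`O=[C:2]1[O:3][C@@H:8]2[CH:10]=[CH:5][C@@:4]1(Cl)[CH:7]=[C:11]2c1cccs1>>O=[C:2]=[O:3].Cl[c:4]1[cH:5][cH:10][cH:8][c:11](-c2cccs2)[cH:7]1`

As drawn, from left to right, either reaction is a retro-Diels-Alder loss of carbon dioxide from the bicyclic adduct of a 2-pyrone and an alkyne.

The methoxy member and the chloro member start from the same cage. A six-membered carbon ring is spanned across opposite corners by a lactone bridge. By the labels, the bridgeheads are C4 and C8, and three links of two atoms run between them: C5 and C10, joined by a double bond; C7 and C11, joined by a double bond; and the lactone unit, with C2 bonded to C4 and O3 bonded to C8. C2 also carries the carbonyl oxygen. A thiophene ring hangs on C11, and C8 has one hydrogen.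

Two bonds break in each reaction, C4-C2 and C8-O3, and no bond forms between atoms that were apart. The lactone bridge leaves as carbon dioxide, made up of C2, O3 and the carbonyl oxygen. The six carbons left behind, C4, C5, C10, C8, C11 and C7, make up a benzene ring.

The one group that changes sits on C4: a methoxy group, bonded through its oxygen, in the methoxy member, and a chlorine atom in the chloro member. That group therefore stands directly on a reacting atom, one of the two bridgeheads that loses a bond. The benzene product of each member carries the thiophene ring on C11 and the changed group on C4, with C7 between those two carbons.

At 1.0 kcal/mol or less a gap counts as too close to call; either member's barrier starts from the reactant at its lowest located minimum; every barrier below is computed at B3LYP-D3(BJ)/def2-SVP in the gas phase; no structure is optimised anew for the other kind of energy: geometries and harmonic frequencies are those of B3LYP-D3(BJ)/def2-SVP; a zero-point-corrected energy holds the electronic energy and the zero-point energy of the harmonic vibrations.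

The methoxy member's barrier stands at 13.8 kcal/mol and the chloro member's at 15.3 kcal/mol in electronic energy: the methoxy member has the lower barrier, by 1.5 kcal/mol.

The barriers in the zero-point-corrected energy are 12.3 kcal/mol for the methoxy member and 13.6 kcal/mol for the chloro member; the gap is 1.3 kcal/mol, and the lower barrier is the methoxy member's.

With the change of the kind of energy the methoxy member's barrier moves by -1.5 kcal/mol and the chloro member's by -1.7 kcal/mol; the chloro member's barrier less the methoxy member's makes a gap of +1.5 kcal/mol before the change and of +1.3 kcal/mol after, a move of 0.2 kcal/mol.

Among 329 counted pairs that 247 reactions of the class form, the same change of the kind of energy moves a barrier by 1.7 kcal/mol in the median and a pair's gap by 0.1 kcal/mol, sizes without sign; eight of ten gaps move by 0.2 kcal/mol or less; taken over the 129 pairs whose gap is called in electronic energy: the same order in the zero-point-corrected energy in 123, the other order in none, too close to call in 6; this pair is among those counted.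

Where a further pair of the class comes in, what the gap is in electronic energy serves as the estimate in the zero-point-corrected energy, and eight of ten stay within 0.2 kcal/mol of that; a barrier by itself moves by 1.7 kcal/mol in the median, at least twice as far as a gap (0.1 kcal/mol); how true the harmonic treatment is lies outside these numbers.

Worked on this pair: a move of 0.2 kcal/mol, within the allowance of 0.2 kcal/mol; the methoxy member has the lower barrier in electronic energy and in the zero-point-corrected energy alike: the order holds.

How often such an estimate holds was counted on some computed cases of the class; for further cases it may hold less often.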